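`Fc1cc(F)cc([CH2:8][OH:4])c1.C[N:5]=[CH2:6]>>Fc1cc(F)cc([CH:8]=[O:4])c1.C[NH:5][CH3:6]`

`FC(F)[CH2:8][OH:4].C[N:5]=[CH2:6]>>FC(F)[CH:8]=[O:4].C[NH:5][CH3:6]`

As drawn, from left to right, either reaction is an uncatalysed transfer of two hydrogens from an alcohol to an imine.

Same in the 3,5-difluorophenyl member and the difluoromethyl member: the partner is a small imine, with a methyl group on N5 and a methylene end at C6, and C6-N5 is its double bond. The alcohol in each is primary: O4 carries H4, and C8 carries O4, H8, a second hydrogen and one further group. Both reactions change the same bonds. H8-C6 forms and H8-C8 breaks, which takes H8 from C8 to C6. H4-N5 forms and O4-H4 breaks, which takes H4 from O4 to N5. C8-O4 rises to a double bond, and C6-N5 drops to a single bond. The imine ends as dimethylamine, with the former H4 on N5 and the former H8 on C6, and the alcohol ends as an aldehyde with C8 as its carbonyl carbon. The one group that is changed is the one on C8. In the 3,5-difluorophenyl member it is a six-membered carbon ring with fluorine on both ring carbons meta to C8; in the difluoromethyl member it is a single carbon bearing two fluorines and a hydrogen. Either way the group is bonded directly to C8, an atom that loses H8, and it stays on C8 in the aldehyde.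

Either member's barrier starts from the separated molecules; the geometries come from B3LYP-D3(BJ)/def2-SVP for both levels; no lower barrier is named where the two lie within 1.0 kcal/mol; the kind of energy and the medium stay the same throughout: electronic energy, in the gas phase. The 3,5-difluorophenyl member comes to a barrier of 20.7 kcal/mol at B3LYP/def2-SVP, the difluoromethyl member to one of 22.1 kcal/mol; the gap is 1.4 kcal/mol, and the lower barrier is the 3,5-difluorophenyl member's. At B3LYP-D3(BJ)/def2-SVP the barrier is 15.4 kcal/mol for the 3,5-difluorophenyl member and 17.2 kcal/mol for the difluoromethyl member: the 3,5-difluorophenyl member has the lower barrier, by 1.8 kcal/mol. From B3LYP/def2-SVP to B3LYP-D3(BJ)/def2-SVP the 3,5-difluorophenyl member's barrier moves by -5.3 kcal/mol and the difluoromethyl member's by -4.9 kcal/mol: the gap (the difluoromethyl member's barrier less the 3,5-difluorophenyl member's) goes from +1.4 kcal/mol to +1.8 kcal/mol and so moves by 0.4 kcal/mol. Across 192 counted pairs of 189 reactions in this class, 6.5 kcal/mol is the median size of a barrier's move and 0.3 kcal/mol that of a gap's; eight of ten gaps move by 0.9 kcal/mol or less; the order that is called at B3LYP/def2-SVP, in 99 pairs, stands at B3LYP-D3(BJ)/def2-SVP in 89, is turned round in none and is too close to call in 10; this pair is one of those counted. Should a further pair of this class come up, the gap at B3LYP/def2-SVP carries over to B3LYP-D3(BJ)/def2-SVP as it is, within 0.9 kcal/mol in eight cases of ten; the barriers themselves move at least twice as far: 6.5 kcal/mol in the median against 0.3 kcal/mol; these numbers leave aside how near either level comes to the truth. Worked on this pair: a move of 0.4 kcal/mol, within the allowance of 0.9 kcal/mol; the 3,5-difluorophenyl member has the lower barrier at B3LYP/def2-SVP and at B3LYP-D3(BJ)/def2-SVP alike: the order holds.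

How often such an estimate holds was counted on some computed cases of the class; for further cases it may hold less often.

The barriers are better taken from ωB97M-V/def2-TZVP, which on the same geometries gives 26.2 kcal/mol for the 3,5-difluorophenyl member and 28.4 kcal/mol for the difluoromethyl member.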